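`CCC(=O)[C@@H:7]([C:2]#[CH:9])[O:8][CH:6]=[CH2:3]`

On the stereocentre C7 of the reactant sit a hydrogen, the carbonyl carbon of an ethyl ketone, the alkyne carbon C2 and the ether oxygen O8, as drawn in `CCC(=O)[C@@H:7]([C:2]#[CH:9])[O:8][CH:6]=[CH2:3]>>CCC(=O)[CH:7]=[C:2]=[CH:9][CH2:3][CH:6]=[O:8]`. The step drawn here, read from left to right, is a propargyl Claisen-type [3,3]-sigmatropic rearrangement to an allene. The alkyne is terminal: C2 is triply bonded to C9, and C9 bears a hydrogen. O8 links C7 to a vinyl group, in which C6 bears a hydrogen and is doubly bonded to the methylene end C3. The atoms C3, C6, O8, C7, C2 and C9 form an open chain in the reactant, with C3 and C9 at its two ends. The ketone carbonyl stands on C7, outside this chain, and none of its bonds is among those that change. Between the two structures one new bond forms and one breaks: C3-C9 forms, joining the two ends of the chain, and O8-C7 breaks. Four further bonds of the chain change order as drawn: C6-O8 rises to a double bond, C3-C6 drops to a single bond, C7-C2 rises to a double bond, and C2-C9, triple in the reactant, becomes a double bond. The calculated saddle point holds the six reacting atoms in a ring, with the ketone carbonyl s-cis to the forming C7-C2 double bond. New in the product are an allene running through C7, C2 and C9 and an aldehyde at C6, with O8 as its carbonyl oxygen; C7 now bears the ketone carbonyl and a hydrogen as its single-bonded neighbours, and the methylene C3 links C9 to the aldehyde carbon. The geometries come from B3LYP-D3(BJ)/def2-SVP; the barriers, electronic energies in the gas phase, count from the reactant at its lowest located minimum. Between M06-2X/def2-TZVP and ωB97M-V/def2-TZVP this step's barrier moves by -1.4 kcal/mol: from 33.6 kcal/mol to 32.2 kcal/mol. Over 112 steps of the class, computed alike, that change has a median of -1.2 kcal/mol; its middle eight tenths run from -1.8 kcal/mol to -0.9 kcal/mol: this step lies inside that span. In eight of ten or more of these steps the class's median, added to the barrier at M06-2X/def2-TZVP, gave the barrier at ωB97M-V/def2-TZVP to within 0.6 kcal/mol: on a next step of the class computed alike allow for that much. On this step itself 33.6 kcal/mol with the median added gives 32.4 kcal/mol, 0.2 kcal/mol from the 32.2 kcal/mol at ωB97M-V/def2-TZVP: within that allowance; without the median added the miss is 1.4 kcal/mol; this step is one of the 112 steps counted.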